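`c1(-c2n[nH]c(c2-c2ncncc2)C2CC[N:4](CC2)C(C)(C)CO)ccc(Cl)cc1.C[CH2:3][Br:8]`

The two bonds in question are N4-C3 and C3-Br8, in `c1(-c2n[nH]c(c2-c2ncncc2)C2CC[N:4](CC2)C(C)(C)CO)ccc(Cl)cc1.C[CH2:3][Br:8]>>CC(C)(CO)[N@+:4]1([CH2:3]C)CC[C@@H](c2[nH]nc(-c3ccc(Cl)cc3)c2-c2ccncn2)CC1.[Br-:8]`. N4-C3 forms and C3-Br8 breaks. In the reactants N4 is the ring nitrogen of the substrate, bonded to three carbons, and C3 is the methylene carbon of the bromoethane, bonded to Br8. In the products N4 bears four carbons and a formal positive charge, and Br8 stands alone as bromide. The step is a displacement of halide from an alkyl halide by a tertiary amine.

Two sides are now drawn, and a sceptic asks what lies between them. How high is the saddle point? And before any figure is accepted: which kind of energy is meant, and from which zero is it counted? To fix terms, gas-phase electronic energy is meant, measured from the separated molecules, if nothing else is said. Both energies and geometries stem from OrbMol v2, a neural network potential. What does the bare figure say? The step has a barrier of 25.2 kcal/mol, in electronic energy, above the separated molecules. The barrier comes from one starting conformer.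

Is that number the whole answer? The vibrations come next. The treatment of low modes after Grimme places each vibration's entropy between that of a harmonic oscillator and that of a free rotor, closer to the rotor the softer the vibration, while zero-point energy and enthalpy stay harmonic. The barrier measured from the isolated molecules goes up by 16.2 kcal/mol when free energy (low modes treated after Grimme, 1 atm and 298 K) takes the place of electronic energy. On that footing the step has a barrier of 41.4 kcal/mol, in free energy, above the isolated molecules.

One question remains open, the zero itself. Two partners offer two zeros, and a quoted barrier has to name its own. The second zero gives a barrier of 31.1 kcal/mol, in electronic energy, above the two partners' complex. Counting from the complex of both partners instead of the separate molecules adds 5.9 kcal/mol to the electronic barrier. The free-energy counterpart is a barrier of 33.5 kcal/mol, in free energy, above the two partners' complex. The potential approximates ωB97M-V/def2-TZVPD.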